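Start with what sits on the reacting atoms. In `CC[C:8](C)=[C:9]=O` C8 carries an ethyl and a methyl group and is joined to C9, and C9 bears the oxygen. In `C[C:2]1=[CH:7]C1` C2 carries a methyl group, C7 carries only a hydrogen, and a methylene closes the small ring. The product `CC[C@:8]1(C)[C:9](=O)[C@H:7]2C[C@@:2]12C` has the new bonds C8-C2 and C9-C7. C8-C9 drops to a single bond, and so does C7-C2. Written whole: `CC[C:8](C)=[C:9]=O.C[C:2]1=[CH:7]C1>>CC[C@:8]1(C)[C:9](=O)[C@H:7]2C[C@@:2]12C`.

Before any number, the expectation from the structures alone. The forecaster reasoned that C9 would reach for C7 so that positive charge could collect on C2, where the methyl group should support it. It thought that closing the other bond between two carbons without hydrogen would cost something. The forecaster argued that the double bond inside the small ring should be eager to become single, so the climb should be easy next to that of an ordinary alkene. For the reaction energy the forecaster reasoned that trading two pi bonds for two sigma bonds should already pay off. It expected the opening of the ring double bond to add to that, with the fused skeleton expected to take part of it back.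

Convention for these notes: what follows is electronic energy at ωB97M-V/def2-TZVP on geometries from B3LYP-D3(BJ)/def2-SVP in the gas phase wherever nothing else is named, with each barrier counted from the separated molecules. For this saddle point the calculation gives a barrier in electronic energy above the separated molecules at ωB97M-V/def2-TZVP//B3LYP-D3(BJ)/def2-SVP in the gas phase that comes to 24.1 kcal/mol. On the height of the climb, the blind forecast of 12.0 kcal/mol for the barrier in electronic energy above the separated molecules at ωB97M-V/def2-TZVP//B3LYP-D3(BJ)/def2-SVP in the gas phase came out 12.1 kcal/mol too low. The blind forecast of -55.0 kcal/mol for the reaction energy in electronic energy between the separate, relaxed molecules of the two sides at ωB97M-V/def2-TZVP//B3LYP-D3(BJ)/def2-SVP in the gas phase came out 0.3 kcal/mol too low, which counts as a hit.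

Now the zero of the count. The two partners can form a complex, and from there the same saddle point has a barrier in electronic energy above the complex of the two partners at ωB97M-V/def2-TZVP//B3LYP-D3(BJ)/def2-SVP in the gas phase that comes to 27.5 kcal/mol. At the geometry's own level, counted from the complex of the two partners the barrier in electronic energy at B3LYP-D3(BJ)/def2-SVP in the gas phase is 4.8 kcal/mol higher than counted from the separated molecules. One caution: in a basis of this size each partner borrows the other's basis functions once the two are close, which lowers the complex and the transition state by a few kcal/mol against the separated molecules (basis-set superposition).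

Next, the same geometries at other levels: with the saddle point and the minima on both sides kept as optimised at B3LYP-D3(BJ)/def2-SVP, the barrier in electronic energy above the separated molecules in the gas phase comes to 19.1 kcal/mol at B3LYP-D3(BJ)/def2-SVP, 22.1 kcal/mol at M06-2X/6-31G(d), 18.7 kcal/mol at PBE0-D3(BJ)/def2-TZVP, 22.8 kcal/mol at ωB97X-D/6-311+G(d,p) and 24.1 kcal/mol at ωB97M-V/def2-TZVP. Against the geometry's own level, set against B3LYP-D3(BJ)/def2-SVP, M06-2X/6-31G(d)//B3LYP-D3(BJ)/def2-SVP raises the barrier, counted from the separated molecules, by 3.0 kcal/mol, both in electronic energy in the gas phase. Then, set against B3LYP-D3(BJ)/def2-SVP, PBE0-D3(BJ)/def2-TZVP//B3LYP-D3(BJ)/def2-SVP moves the barrier, counted from the separated molecules, by 0.4 kcal/mol, which counts as about the same, both in electronic energy in the gas phase. Also, set against B3LYP-D3(BJ)/def2-SVP, ωB97X-D/6-311+G(d,p)//B3LYP-D3(BJ)/def2-SVP raises the barrier, counted from the separated molecules, by 3.8 kcal/mol, both in electronic energy in the gas phase.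

The media come at the end. For acetonitrile, going from the gas phase to a conductor-like polarizable continuum model of acetonitrile at B3LYP-D3(BJ)/def2-SVP, in electronic energy, lowers the barrier, counted from the separated molecules, by 2.7 kcal/mol, and going from the gas phase to the SMD (solvation model based on density) continuum model of acetonitrile at B3LYP-D3(BJ)/def2-SVP, in electronic energy, lowers the barrier, counted from the separated molecules, by 1.9 kcal/mol. For toluene, going from the gas phase to a conductor-like polarizable continuum model of toluene at B3LYP-D3(BJ)/def2-SVP, in electronic energy, lowers the barrier, counted from the separated molecules, by 1.4 kcal/mol, and going from the gas phase to the SMD (solvation model based on density) continuum model of toluene at B3LYP-D3(BJ)/def2-SVP, in electronic energy, moves the barrier, counted from the separated molecules, by 0.1 kcal/mol, which counts as about the same.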